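The question is which way round `[N-:3]=[N+:6]=[O:7]` adds across the double bond of `COC(OC)/[CH:8]=[CH:5]\C`, and what barrier each orientation has in the calculation.

The alkene has two reacting carbons. C5 carries a methyl group and one hydrogen. C8 carries one hydrogen and the dimethyl acetal group, a carbon bearing two methoxy groups. The dipole is a chain of three atoms: N3 at one end with a formal negative charge, N6 in the middle with a formal positive charge, and O7 at the other end. Its two ends add to the two alkene carbons, and this can happen in two orientations. The atoms that react are the same on both paths, while the bonds that form differ.

Path 1 is drawn as `[N-:3]=[N+:6]=[O:7].COC(OC)/[CH:8]=[CH:5]\C>>COC(OC)[C@H:8]1[N:3]=[N:6][O:7][C@H:5]1C`. There O7-C5 forms and N3-C8 forms, and the ring closes as `COC(OC)[C@H]1N=NO[C@H]1C`. Path 2 is drawn as `[N-:3]=[N+:6]=[O:7].COC(OC)/[CH:8]=[CH:5]\C>>COC(OC)[C@H:8]1[O:7][N:6]=[N:3][C@H:5]1C`. Here O7-C8 forms and N3-C5 forms, and the ring closes as `COC(OC)[C@H:8]1[O:7][N:6]=[N:3][C@H:5]1C`. Each product is a ring of five atoms: two carbons, two nitrogens and one oxygen. On both paths C5-C8 drops to a single bond, and O7-N6 drops to a single bond.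

The forecaster reasoned that N3 would carry the largest frontier-orbital weight of the dipole. The forecaster argued that the nitrogen-carbon bond would set the orientation. The forecaster thought that the methyl group on C5 would push electron density toward C8. The forecaster reasoned that N3 should pair with C8 and that O7 should pair with C5. The forecaster expected that path 1 would have the lower barrier. The forecaster judged that both paths would lead to similar rings and that the substituents would have a weak electronic influence. The forecaster expected that the gap between the barriers would be small.

The next task is to follow each path to its transition state. On both paths the reacting atoms form a ring of five atoms at the transition state. The bond orders are of Wiberg's kind, in the IAO basis, at B3LYP-D3(BJ)/def2-SVP. Path 1 has lengths of 2.10 Å for O7-C5 and 2.01 Å for N3-C8 at the transition state of path 1. There O7-C5 has covered 36% of the way to its product bond order, and N3-C8 has covered 45% of the way to its product bond order. Path 2 has lengths of 2.07 Å for O7-C8 and 2.00 Å for N3-C5 at the transition state of path 2. There O7-C8 has covered 37% of the way to its product bond order, and N3-C5 has covered 46% of the way to its product bond order. The transition state is central in both paths.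

What remains is the height of each saddle point. Energies are given in electronic energy at ωB97M-V/def2-TZVP//B3LYP-D3(BJ)/def2-SVP in the gas phase and a barrier is counted from the separated molecules, unless something else is named. On the two barriers, the blind forecast that path 1 would have the lower barrier holds: the barrier in electronic energy above the separated molecules at ωB97M-V/def2-TZVP//B3LYP-D3(BJ)/def2-SVP in the gas phase on path 2, 28.1 kcal/mol, is higher than that on path 1, 26.9 kcal/mol. Path 1 is favoured over path 2, of the paths computed, and the barrier in electronic energy above the separated molecules at ωB97M-V/def2-TZVP//B3LYP-D3(BJ)/def2-SVP in the gas phase of path 1 lies 1.2 kcal/mol below that of path 2. The blind forecast of 2.0 kcal/mol for the gap by which path 1 would lie below the other, both barriers taken in electronic energy above the separated molecules at ωB97M-V/def2-TZVP//B3LYP-D3(BJ)/def2-SVP in the gas phase, came out 0.8 kcal/mol too large, which counts as a hit.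

Turning to the products, the reaction energy in electronic energy between the separate, relaxed molecules of the two sides at ωB97M-V/def2-TZVP//B3LYP-D3(BJ)/def2-SVP in the gas phase on path 2, -15.5 kcal/mol, and that on path 1, -14.6 kcal/mol, are about the same. A second pair of barriers completes the answer: the barrier in electronic energy above the separated molecules at B3LYP-D3(BJ)/def2-SVP in the gas phase on path 2, 22.9 kcal/mol, is higher than that on path 1, 21.6 kcal/mol.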